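`O=c1o[cH:7][cH:4][cH:3][cH:5]1.O=[N+]([O-])/[CH:1]=[CH:8]/C(F)(F)F`

Two bonds have to be made in this reaction, C5-C8 and C7-C1, and you can read both off the drawing: `O=c1o[cH:7][cH:4][cH:3][cH:5]1.O=[N+]([O-])/[CH:1]=[CH:8]/C(F)(F)F>>O=C1O[C@H:7]2[CH:4]=[CH:3][C@@H:5]1[C@@H:8](C(F)(F)F)[C@@H:1]2[N+](=O)[O-]`. The step drawn here, read from left to right, is a Diels-Alder reaction of a 2-pyrone with an alkene. Start with the pyrone. Its ring has six atoms, five carbons and one oxygen. C7 carries that ring oxygen, and C5 stands next to the carbonyl carbon. In the other partner, C8-C1 is the carbon-carbon double bond, with the nitro group on C1 and the trifluoromethyl group on C8.

Now count what else must change. Draw the pyrone ring with its double bonds in place and you see C7-C4 and C5-C3 double, with C3-C4 single between them. C3-C4 rises to a double bond in the drawn product. C5-C3, C4-C7 and C8-C1 each drop to a single bond. No bond breaks outright: the carbonyl carbon and the ring oxygen stay in place, and they now link C5 and C7 as a bridge. So much for the drawing; ask next what the calculation says of the way there.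

For what comes, unless something else is named, an energy here is an electronic energy at B3LYP-D3(BJ)/def2-SVP in the gas phase, and a barrier is counted from the complex of the two partners. Also, bond orders are Wiberg bond orders in the IAO basis.

Now follow the path from the reactant end, and keep your eye on C5 and C8, and on C7 and C1. Once 1% of the stretch of the path in which the bonds change lies behind, the electronic energy at B3LYP-D3(BJ)/def2-SVP in the gas phase has come to 6.7 kcal/mol above the complex of the two partners; C5-C8 measures 2.70 Å (bond order 0.06), C7-C1 measures 2.74 Å (0.04).

Where does the transition state lie? The transition state is reached at 51% of the stretch of the path in which the bonds change. How high does it stand? The climb to that point comes to a barrier of 17.9 kcal/mol above the complex of the two partners, in electronic energy at B3LYP-D3(BJ)/def2-SVP in the gas phase, beside a barrier of 21.3 kcal/mol above the complex of the two partners, in electronic energy at ωB97M-V/def2-TZVP//B3LYP-D3(BJ)/def2-SVP in the gas phase. And how far have the forming bonds changed there? At the transition state the two forming bonds stand, on average, at 38% of their change in bond order; under 40% counts as early and over 60% as late, so it is early; the per cent of the stretch measures something else, the place on the way. Along the path the bonds change in one stage.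

Keep C5-C8 and C7-C1 in view and walk on along the path. Once 74% of the stretch of the path in which the bonds change lies behind, the electronic energy at B3LYP-D3(BJ)/def2-SVP in the gas phase has come to 8.9 kcal/mol above the complex of the two partners; C5-C8 measures 1.90 Å (bond order 0.73), C7-C1 measures 1.99 Å (0.65). The path goes on beyond the point at 74% of that stretch: the energy there is still 31.2 kcal/mol above the minimum at the product end of the path. The calculation gives a reaction energy of -22.3 kcal/mol between the minima at the two ends of the path, in electronic energy at B3LYP-D3(BJ)/def2-SVP in the gas phase.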